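Here is what the forecaster saw, and what you see now: `c1cc(O)cc(c1)-c1n(-c2[cH:9][cH:7][c:2](cc2)N(CC)CC)cnn1.[CH3:6]>>CCN([C:2]1C=CC(=[CH:9][C@@H:7]1[CH3:6])n1cnnc1-c1cccc(c1)O)CC`. Its first thought? The forecaster reasoned that a methyl radical adding to this ring would cost the ring part of its special stabilisation. In kind, the step is an addition of a small carbon radical to a ring carbon of a six-membered aromatic ring. What should you compare it with? The forecaster reasoned that methyl addition to plain benzene was the natural reference. It expected the unpaired electron to spread over C2, C9 and the ring carbon para to C7. The ring would have to pay before any gain, the forecaster argued.

So what do the substituents change? Take the diethylamino group on C2. The forecaster reasoned that its nitrogen lone pair would stabilise the spin at C2, and that this should lower the barrier slightly. It also expected the group to make the ring electron-rich, which should mildly hinder a methyl radical of slight nucleophilic character. The ethyl chains near C7 should add only a small penalty. And the triazole ring? The forecaster judged that it could act only through weak inductive withdrawal, and that this would slightly help a nucleophilic radical.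

Where does that leave you? The forecaster concluded that these effects would nearly cancel, with a small net lowering from spin stabilisation and the polarizability of the large substrate. It expected a barrier slightly below that of benzene. It also expected an early transition state, with C7-C6 close to the benzene case.

Now to the calculation. The energies and geometries come from OrbMol v2, which is a neural network potential. Values are gas-phase electronic energy, measured from the separated molecules.

How high is the climb? It comes out as a 5.7 kcal/mol barrier. The blind forecast of 7.5 kcal/mol for the barrier ended up 1.8 kcal/mol too high. Next comes a -20.0 kcal/mol reaction energy between the isolated, relaxed molecules of both sides. A single initial conformer lies behind the barrier.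

Turn now to the ring bonds around the attacked carbon. In the ring you have C2-C7 at 1.41 Å at the path's reactant end, a C2-C7 distance of 1.43 Å in the transition structure and a C2-C7 distance of 1.51 Å at the path's end. The neighbouring ring bond shows C7-C9 of length 1.38 Å at the path's start, a C7-C9 distance of 1.41 Å in the transition structure and a C7-C9 distance of 1.50 Å at the product end.

And the new bond itself? Here the computation finds a C7-C6 distance of 1.55 Å at the product end of the path and a C7-C6 distance of 2.21 Å at the transition state. The guess of 2.28 Å for C7-C6 ended up 0.07 Å too long. The potential was built to copy ωB97M-V with def2-TZVPD. The energy of the separated reactants was raised by four tenths of a kcal/mol, to agree with DFT on steps of this kind.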